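Which bonds have to be made and broken in `COC(=O)[C@@:8]12[C@@H]([Se]C)C[C@@H:2]([CH:7]=[CH:4]1)[O:5][C:1]2=O>>COC(=O)[C:8]1=[CH:4][CH:7]=[CH:2]C[C@@H]1[Se]C.O=[C:1]=[O:5]`? Two bonds break, C8-C1 and C2-O5, and no two atoms that stand apart on the left are joined by a new link on the right.

As drawn, from left to right, this step is a retro-Diels-Alder loss of carbon dioxide from the bicyclic adduct of a 2-pyrone and an alkene.

What is the molecule on the left? C8 and C2 are its two bridgehead carbons, and three bridges of two atoms each connect them. One bridge is the pair C4 and C7, joined by a double bond, with C4 attached to C8 and C7 attached to C2. A second is the pair C1 and O5, with C1 attached to C8 and O5 attached to C2. The third is a two-carbon chain: its carbon on the C8 side bears a methylselanyl group, and its carbon on the C2 side is a methylene. Each pair of bridges closes a six-membered ring.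

What sits at the reacting atoms? C8 carries a methyl ester group, C1 a carbonyl oxygen, and C2, C4 and C7 one hydrogen each.

What stands on the right? There are two molecules. One is carbon dioxide, built from C1, O5 and the carbonyl oxygen of C1. The other is a six-membered carbon ring made up of C8, C4, C7, C2, the methylene and the carbon with the methylselanyl group, and the methyl ester group stands on C8.

Which of the remaining bonds differ between the two drawings? C8-C4 rises to a double bond, and C7-C2 does too. C4-C7 drops to a single bond. O5-C1 rises to a double bond.

Reaction energies are differences between the separate, relaxed molecules of the two sides; all energies are electronic energies in the gas phase; the geometries come from B3LYP-D3(BJ)/def2-SVP and stay the same at both levels.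

From B3LYP-D3(BJ)/def2-SVP to ωB97M-V/def2-TZVP this step's reaction energy goes from -11.4 kcal/mol to -7.8 kcal/mol; that is a shift of +3.6 kcal/mol.

Within the class, over 384 counted steps, the shift has its median at +1.5 kcal/mol; +0.7 kcal/mol to +2.7 kcal/mol holds eight of ten; this step, one of those counted, lies over that span.

As to a further step of the class, add 1.5 kcal/mol to its reaction energy at B3LYP-D3(BJ)/def2-SVP to estimate the one at ωB97M-V/def2-TZVP, with a margin of 1.2 kcal/mol, that span's farthest reach from its median; the margin is on the shift between the two levels alone, not on how accurate either level is.

For this step the rule yields -11.4 kcal/mol plus 1.5 kcal/mol, that is -9.9 kcal/mol; the calculation at ωB97M-V/def2-TZVP has -7.8 kcal/mol; the two values lie 2.1 kcal/mol apart, outside the margin.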